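`CO[c:4]1o[cH:1][cH:6][cH:8]1.COC(=O)[CH:2]=[O:3]`

At the saddle point the reacting atoms C4, C2, O3, C1, C6 and C8 form a ring of six atoms, and every bond that changes lies in this ring. The two molecules are the methoxy-substituted furan `CO[c:4]1o[cH:1][cH:6][cH:8]1` and the aldehyde `COC(=O)[CH:2]=[O:3]`, whose formyl carbon C2 carries a methyl ester group. C4 is the ring carbon of the furan that bears the methoxy group, and C1 is the ring carbon on the other side of the ring oxygen. Two bonds form: C4-C2 forms, and C1-O3 forms. Within the furan, C4-C8 drops to a single bond and C6-C1 drops to a single bond, while C8-C6 rises to a double bond. The carbonyl bond C2-O3 drops to a single bond. The product `COC(=O)[C@H:2]1[C@@:4]2(OC)O[C@H:1]([CH:6]=[CH:8]2)[O:3]1` is bicyclic, with the former furan oxygen as a bridge between C4 and C1. The saddle point has the exo shape, and the ester carbonyl group is s-cis to the reacting C2-O3 bond. All structures, the saddle point and the minima on both sides, were optimised at B3LYP-D3(BJ)/def2-SVP in the gas phase; each other level is a single point on these structures. How high is the barrier at the level of the geometries, what does each of the other two levels give for it, and on which side of zero does the reaction energy lie in each case? As a convention, energies are given in electronic energy at B3LYP-D3(BJ)/def2-SVP in the gas phase, unless something else is named, and a barrier is counted from the separated molecules. At the geometries' own level the approach of the two molecules meets a 16.7 kcal/mol barrier in electronic energy above the separated molecules at B3LYP-D3(BJ)/def2-SVP in the gas phase. The balance between the two sides is a reaction energy in electronic energy between the separate, relaxed molecules of the two sides at B3LYP-D3(BJ)/def2-SVP in the gas phase that comes to -0.9 kcal/mol. The next level yields a 23.4 kcal/mol barrier in electronic energy above the separated molecules at B3LYP/6-31G(d)//B3LYP-D3(BJ)/def2-SVP in the gas phase. Against the starting level, in electronic energy in the gas phase, the change from B3LYP-D3(BJ)/def2-SVP to B3LYP/6-31G(d)//B3LYP-D3(BJ)/def2-SVP raises the barrier, counted from the separated molecules, by 6.7 kcal/mol. The product side then stands at a reaction energy in electronic energy between the separate, relaxed molecules of the two sides at B3LYP/6-31G(d)//B3LYP-D3(BJ)/def2-SVP in the gas phase that comes to 4.3 kcal/mol. The third level returns a 19.3 kcal/mol barrier in electronic energy above the separated molecules at ωB97X-D/def2-SVP//B3LYP-D3(BJ)/def2-SVP in the gas phase. Here, in electronic energy in the gas phase, the change from B3LYP-D3(BJ)/def2-SVP to ωB97X-D/def2-SVP//B3LYP-D3(BJ)/def2-SVP raises the barrier, counted from the separated molecules, by 2.6 kcal/mol. For the two sides this single point leaves a reaction energy in electronic energy between the separate, relaxed molecules of the two sides at ωB97X-D/def2-SVP//B3LYP-D3(BJ)/def2-SVP in the gas phase that comes to -4.7 kcal/mol.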